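`C[Si:8](C)(C)[C:4](c1cccc(C#N)c1)=[O:2]`

I start with what is drawn. C4 is a carbonyl carbon, double-bonded to O2. C4 also carries an aryl ring, and that ring has a cyano group at the meta position. Si8 sits on C4 and bears three methyl groups. O2 has no other partner. The reaction as drawn is `C[Si:8](C)(C)[C:4](c1cccc(C#N)c1)=[O:2]>>C[Si:8](C)(C)[O:2][C:4]c1cccc(C#N)c1`. As drawn, from left to right, this step is a 1,2-shift of silicon from carbon to oxygen in an acylsilane. I read the changes off both sides. Si8-O2 forms. Si8-C4 breaks. C4-O2 drops to a single bond. On the right, C4 keeps only the aryl ring and O2.

What would a forecaster say from these structures alone? The forecaster pictured silicon bridging C4 and O2. It reasoned that both bond changes would pass through that one transition state. It expected a single stage with no hidden intermediate. The forecaster reasoned that a step into a carbene would be endothermic. It concluded that the transition state should be late and should look like the product. The forecaster expected Si8-C4 to change before Si8-O2. It reasoned that silicon would have to swing toward O2 before much bonding to O2 could develop. The forecaster reasoned that breaking Si8-C4 and making a carbene carbon would cost energy. It expected the strong bond to O2 and the lone pair on O2 to pay back part of that. It thought the pull of the cyano group would add a little more.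

Now I turn to the calculation. What follows is electronic energy at B3LYP-D3(BJ)/def2-SVP in the gas phase wherever nothing else is named, with each barrier counted from the minimum at the reactant end of the path. By bond order is meant the Wiberg bond order in the IAO basis, by charge the IAO charge. The bonds to watch are Si8-O2 and Si8-C4. 26% into the stretch of the path in which the bonds change, the electronic energy at B3LYP-D3(BJ)/def2-SVP in the gas phase stands at 35.4 kcal/mol above the minimum at the reactant end of the path; Si8-O2 is 1.96 Å long (bond order 0.32), Si8-C4 is 2.00 Å long (0.57). Where does the transition state lie? The transition state lies at 34% of the stretch of the path in which the bonds change. How high is that crest? One figure is a 29.0 kcal/mol barrier in electronic energy above the minimum at the reactant end of the path at ωB97M-V/def2-TZVP//B3LYP-D3(BJ)/def2-SVP in the gas phase. I set beside it a 35.8 kcal/mol barrier in electronic energy above the minimum at the reactant end of the path at B3LYP-D3(BJ)/def2-SVP in the gas phase. The blind forecast of 32.0 kcal/mol for the barrier in electronic energy above the minimum at the reactant end of the path at B3LYP-D3(BJ)/def2-SVP in the gas phase was 3.8 kcal/mol too low. As for the character of the saddle, the blind forecast that the transition state would be late does not hold: the two forming and breaking bonds have made 50% of their change in bond order at the transition state, on average: by that measure (under 40% early, over 60% late) it is central; where it lies on the way, in per cent of the stretch, is another measure. Which bond moves first, Si8-C4 or Si8-O2? The blind forecast that Si8-C4 would change before Si8-O2 along the path stays open: the calculation does not settle it. On the shape of the path, the forecast that the path would run in one stage holds: along the path the bonds change in one stage.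

I go on along the path and check Si8-O2 and Si8-C4 once more. 51% into the stretch of the path in which the bonds change, the electronic energy at B3LYP-D3(BJ)/def2-SVP in the gas phase stands at 34.7 kcal/mol above the minimum at the reactant end of the path; Si8-O2 is 1.81 Å long (bond order 0.51), Si8-C4 is 2.18 Å long (0.30). At 51% of that stretch the path is not yet at its end: the energy there lies 7.1 kcal/mol above the minimum at the product end of the path. The calculation gives a 27.6 kcal/mol reaction energy in electronic energy between the minima at the two ends of the path at B3LYP-D3(BJ)/def2-SVP in the gas phase.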